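The cyclopropyl member: `Br[C:1]([CH:7]=[CH2:8])=[CH2:6].C1CC1[CH:9]=[O:5]>>Br[C:1]1=[CH:7][CH2:8][O:5][C@@H:9](C2CC2)[CH2:6]1`. The isopropyl member: `Br[C:1]([CH:7]=[CH2:8])=[CH2:6].CC(C)[CH:9]=[O:5]>>CC(C)[C@H:9]1[CH2:6][C:1](Br)=[CH:7][CH2:8][O:5]1`. As drawn, from left to right, either reaction is a hetero-Diels-Alder reaction of a diene with a heterodienophile.

Both members start from the same diene: a chain of four carbons, C6, C1, C7 and C8, with double bonds at C6-C1 and C7-C8 and a bromine atom on C1. The partner in each member is an aldehyde, whose carbonyl carbon C9 carries one hydrogen and is double-bonded to O5. Two bonds form: C6-C9 joins one end of the diene to the carbonyl carbon, and C8-O5 joins the other end to the oxygen. In the same step, C6-C1, C7-C8 and C9-O5 each drop to a single bond, and C1-C7 rises to a double bond. The one group that is changed is the substituent on C9: a three-membered carbon ring in the cyclopropyl member, and in the isopropyl member a carbon bearing two methyl groups. C9 is itself an atom at which a new bond forms, so the changed group stands directly on a reacting atom. The products are six-membered rings of five carbons and one oxygen, running O5, C8, C7, C1, C6, C9, with the bromine on C1 and C9 drawn as a stereocentre.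

A barrier means, for both members, the height above the separated molecules; every barrier below is computed at B3LYP-D3(BJ)/def2-SVP in the gas phase; both kinds of energy are asked on one set of geometries, optimised at B3LYP-D3(BJ)/def2-SVP, with the harmonic frequencies from there; a gap is called only where it is larger than 1.0 kcal/mol; the free energies are for 298.15 K, each molecule taken as an ideal gas at 1 atm; at the saddle point the two molecules move as one: of two molecules' translation and rotation only one molecule's is left, and the free energy counts that loss where the electronic energy does not. The cyclopropyl member's barrier stands at 22.3 kcal/mol and the isopropyl member's at 19.5 kcal/mol in electronic energy; the gap is 2.8 kcal/mol, and the lower barrier is the isopropyl member's. The barriers in free energy are 37.3 kcal/mol for the cyclopropyl member and 35.3 kcal/mol for the isopropyl member; the gap is 2.0 kcal/mol, and the lower barrier is the isopropyl member's. With the change of the kind of energy the cyclopropyl member's barrier moves by +15.0 kcal/mol and the isopropyl member's by +15.8 kcal/mol; the gap, the isopropyl member's barrier less the cyclopropyl member's, goes from -2.8 kcal/mol to -2.0 kcal/mol: a move of 0.8 kcal/mol. Taking the counted pairs of the class together, 509 pairs of 516 reactions, the median size of a barrier's move is 15.2 kcal/mol, that of a gap's move 0.4 kcal/mol; 0.7 kcal/mol or less holds for eight of ten gaps; of the 357 pairs whose gap is called in electronic energy, the order is kept in free energy by 325, turned round by none and too close to call for 32; this pair is one of those counted. For a further pair of this class, what the gap is in electronic energy serves as the estimate in free energy, and 0.7 kcal/mol is what eight of ten keep within; a barrier by itself moves by 15.2 kcal/mol in the median, at least twice as far as a gap (0.4 kcal/mol); these numbers are on the change of the kind of energy alone, not on how true the harmonic treatment is. With 0.8 kcal/mol, the move of this pair's gap lies beyond the 0.7 kcal/mol that eight of ten keep; the pair's order holds: the isopropyl member has the lower barrier in electronic energy and in free energy.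

How often such an estimate holds was counted on some computed cases of the class; for further cases it may hold less often.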